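Which bonds change in the step `FC(F)(F)[C:3]#[N+:1][O-:9].C/[CH:6]=[N:5]/c1ccc(F)cc1>>C[C@H:6]1[O:9][N:1]=[C:3](C(F)(F)F)[N:5]1c1ccc(F)cc1`, what barrier does the calculation give it, and what is to be allowed for on a next step of its class?

In `[O-:9][N+:1]#[C:3]C(F)(F)F` the trifluoromethyl group sits on C3, and C3 has one further neighbour, N1, joined to it by a triple bond. N1 carries a formal positive charge and bears O9, which carries a formal negative charge. The atoms C3, N1 and O9 make an unbranched chain, with the trifluoromethyl group at one end and the charged oxygen at the other. In `C/[CH:6]=[N:5]/c1ccc(F)cc1` C6 carries a methyl group and one hydrogen, N5 carries a para-fluorophenyl group and no hydrogen, and a double bond joins C6 to N5.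

The step drawn here, read from left to right, is a 1,3-dipolar cycloaddition of a nitrile oxide to an imine.

The two ends of the chain meet the two atoms of the imine double bond: C3 meets N5, and O9 meets C6. Two bonds form, C3-N5 and O9-C6. In the same step C3-N1 drops to a double bond, and N5-C6 drops to a single bond. At the saddle point the reacting atoms form a ring of five atoms.

The product `C[C@H:6]1[O:9][N:1]=[C:3](C(F)(F)F)[N:5]1c1ccc(F)cc1` holds a new five-membered ring, running C6, O9, N1, C3, N5. C3 now bears the trifluoromethyl group, a double bond to N1 and a single bond to N5. N5 bears the para-fluorophenyl group and single bonds to C3 and C6. C6 bears the methyl group, its hydrogen, O9 and N5, and it is a stereocentre, drawn with one configuration. The formal charges on N1 and O9 are gone.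

Electronic energies in the gas phase, barriers from the separated molecules; both levels on geometries from B3LYP-D3(BJ)/def2-SVP.

This step's barrier is 10.3 kcal/mol at B3LYP/def2-SVP and 2.2 kcal/mol at B3LYP-D3(BJ)/def2-SVP: it moves by -8.1 kcal/mol.

Over 57 steps of the class, computed alike, that change has a median of -7.9 kcal/mol; its middle eight tenths run from -9.2 kcal/mol to -5.7 kcal/mol: this step lies inside that span.

What to allow for on a next step of this class computed alike: 2.2 kcal/mol around the barrier at B3LYP/def2-SVP with the class's median added, as in eight of ten or more of these steps.

On this step itself 10.3 kcal/mol with the median added gives 2.4 kcal/mol, 0.2 kcal/mol from the 2.2 kcal/mol at B3LYP-D3(BJ)/def2-SVP: within that allowance; taken as it is, the barrier at B3LYP/def2-SVP misses that at B3LYP-D3(BJ)/def2-SVP by 8.1 kcal/mol; this step is one of the 57 steps counted.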